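One bond has to be made and one broken in `CC[N:9](/[CH:7]=[N:5]/C(F)(F)F)[C:4](C)=O>>CC/[N:9]=[CH:7]/[N:5](C(F)(F)F)[C:4](C)=O`: C4-N5 forms and C4-N9 breaks. C4 is the carbonyl carbon of the acetyl group; it starts on N9, which also bears the ethyl group, and ends on N5, which also bears the trifluoromethyl group. C7 stays bonded to both nitrogens, and the drawn double bond changes sides: N9-C7 rises to a double bond and C7-N5 drops to a single bond. The step drawn here, read from left to right, is a 1,3-shift of an acyl group between the two nitrogens of an amidine.

How high is the saddle point that carries the acyl group from one nitrogen to the other, and which of several correct numbers is meant by its barrier? Throughout, the level is ωB97M-V/def2-TZVP//B3LYP-D3(BJ)/def2-SVP in the gas phase, the energies are given in electronic energy and a barrier is counted from the reactant at its lowest located minimum, unless something else is named. On that footing the calculation finds a barrier of 43.9 kcal/mol above the reactant at its lowest located minimum, in electronic energy at ωB97M-V/def2-TZVP//B3LYP-D3(BJ)/def2-SVP in the gas phase.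

What becomes of this number as the bare electronic energy gives way to the other kinds of energy? With zero-point energy included, the climb comes out as a barrier of 41.7 kcal/mol above the reactant at its lowest located minimum, in electronic energy with zero-point energy at ωB97M-V/def2-TZVP//B3LYP-D3(BJ)/def2-SVP in the gas phase. Enthalpy is next, with a barrier of 41.8 kcal/mol above the reactant at its lowest located minimum, in enthalpy at ωB97M-V/def2-TZVP//B3LYP-D3(BJ)/def2-SVP in the gas phase.

The free energy of activation is the difference in Gibbs free energy between the transition state and the reactant at a given temperature and standard state. The harmonic treatment gives a barrier of 41.7 kcal/mol above the reactant at its lowest located minimum, in free energy (harmonic, 1 atm) at ωB97M-V/def2-TZVP//B3LYP-D3(BJ)/def2-SVP in the gas phase. Treating the low modes after Grimme brings a barrier of 41.8 kcal/mol above the reactant at its lowest located minimum, in free energy (low modes after Grimme, 1 atm) at ωB97M-V/def2-TZVP//B3LYP-D3(BJ)/def2-SVP in the gas phase. With the other standard state, the harmonic treatment gives a barrier of 41.7 kcal/mol above the reactant at its lowest located minimum, in free energy (harmonic, 1 M) at ωB97M-V/def2-TZVP//B3LYP-D3(BJ)/def2-SVP in the gas phase. The Grimme treatment then gives a barrier of 41.8 kcal/mol above the reactant at its lowest located minimum, in free energy (low modes after Grimme, 1 M) at ωB97M-V/def2-TZVP//B3LYP-D3(BJ)/def2-SVP in the gas phase.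

And how far does the electronic barrier move when the geometries stay and the level of theory changes? With the saddle point and the minima on both sides kept as optimised at B3LYP-D3(BJ)/def2-SVP, the barrier in electronic energy above the reactant at its lowest located minimum in the gas phase comes to 41.9 kcal/mol at B3LYP-D3(BJ)/def2-SVP, 42.0 kcal/mol at B3LYP-D3(BJ)/6-31G(d), 45.3 kcal/mol at M06-2X/6-311+G(d,p), 44.1 kcal/mol at ωB97X-D/def2-SVP and 43.9 kcal/mol at ωB97M-V/def2-TZVP. Set against the level of the geometries, going from B3LYP-D3(BJ)/def2-SVP to B3LYP-D3(BJ)/6-31G(d)//B3LYP-D3(BJ)/def2-SVP, in electronic energy in the gas phase, moves the barrier, counted from the reactant at its lowest located minimum, by 0.1 kcal/mol: the two values count as about the same. Going from B3LYP-D3(BJ)/def2-SVP to M06-2X/6-311+G(d,p)//B3LYP-D3(BJ)/def2-SVP, in electronic energy in the gas phase, raises the barrier, counted from the reactant at its lowest located minimum, by 3.4 kcal/mol. Going from B3LYP-D3(BJ)/def2-SVP to ωB97X-D/def2-SVP//B3LYP-D3(BJ)/def2-SVP, in electronic energy in the gas phase, raises the barrier, counted from the reactant at its lowest located minimum, by 2.2 kcal/mol.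

Where does the step lead? The path has a reaction energy that comes to 15.6 kcal/mol between the minima at the two ends of the path, in electronic energy at ωB97M-V/def2-TZVP//B3LYP-D3(BJ)/def2-SVP in the gas phase. The calculation also reaches a reaction energy that comes to 16.4 kcal/mol between the minima at the two ends of the path, in electronic energy at B3LYP-D3(BJ)/def2-SVP in the gas phase.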